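How far does the barrier of this step move between two kinds of calculation, and what do I allow for on a next step of its class?

Start with the groups on the reacting atoms in `FC(F)(F)/[C:8]([CH+][CH:7]=[CH2:5])=[CH:4]\C(F)(F)F>>FC(F)(F)[C:8]1=C[CH+:7][CH2:5][C@H:4]1C(F)(F)F`. C4 bears a trifluoromethyl group and one hydrogen, and C8, its neighbour, bears a second trifluoromethyl group. C5, at the other end of the chain, is a methylene end with no substituent, and C7, next to it, bears one hydrogen.

As drawn, from left to right, this step is a 4 pi electrocyclic ring closure of a pentadienyl cation.

Now take the reactant piece by piece. It is an open chain of five carbons, running C5, C7, an unlabelled carbon, C8, C4, with no ring anywhere in it. The formal positive charge is drawn on the unlabelled carbon, the middle atom of the chain, which bears one hydrogen and stands between C7 and C8. On either side of that carbon lies a carbon-carbon double bond: C5-C7 on one side and C8-C4 on the other. The two ends of the chain are C5 and C4, and those are the atoms that have to meet. C5-C4 forms, joining the methylene end to the carbon that bears the hydrogen and the trifluoromethyl group. C5-C7 drops to a single bond, and C8-C4 drops to a single bond.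

The product `FC(F)(F)[C:8]1=C[CH+:7][CH2:5][C@H:4]1C(F)(F)F` has a new five-membered ring, closed by C5-C4. C4 is now a stereocentre, C5 is a ring methylene, a double bond now joins C8 to the unlabelled carbon, and the formal positive charge is drawn on C7.

Barriers from the reactant at its lowest located minimum, in electronic energy, in the gas phase, on geometries optimised at B3LYP-D3(BJ)/def2-SVP. This step's barrier reads 11.6 kcal/mol at B3LYP/def2-SVP and 9.9 kcal/mol at B3LYP-D3(BJ)/def2-SVP, a move by -1.7 kcal/mol. That move has a median of -1.3 kcal/mol in its class (188 steps computed alike) and runs from -2.4 kcal/mol to -0.2 kcal/mol in eight of ten: this step lies inside that span. For a next step of this class computed alike: add the class's median to the barrier at B3LYP/def2-SVP and allow for 1.1 kcal/mol: in eight of ten or more of these steps the sum lay that near the barrier at B3LYP-D3(BJ)/def2-SVP. For this step the sum is 10.3 kcal/mol and the barrier at B3LYP-D3(BJ)/def2-SVP 9.9 kcal/mol: 0.4 kcal/mol apart, within the allowance; without the median added the miss is 1.7 kcal/mol; this step is one of the 188 steps counted.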